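How far along its path does the saddle point of this step lie, and where does it stand among the steps of its class?

In `C1CC([C:8]2=[CH:2][CH2:5][N:3]=[N:6][CH2:4]2)C1>>C1CC([C:8]([CH:2]=[CH2:5])=[CH2:4])C1.[N:6]#[N:3]` a cyclobutyl group sits on C8, and C8 is one carbon of the carbon-carbon double bond of the ring. N3 and N6 bear no group, C4 and C5 are methylene carbons, and C2 bears one hydrogen. C8, which bears the cyclobutyl group, is bonded to C4, and C2, which bears hydrogen, is bonded to C5.

The step drawn here, read from left to right, is a retro-Diels-Alder loss of dinitrogen from a 3,6-dihydropyridazine to a diene.

The reactant `[CH:2]1=[C:8](C2CCC2)[CH2:4][N:6]=[N:3][CH2:5]1` is a six-membered ring of four carbons and two adjacent nitrogens. Read round the ring from C8, the atoms run C2, C5, N3, N6, C4 and back to C8. The reactant holds two double bonds, one between C8 and C2 and one between N3 and N6. C4 is bonded to N6, and C5 is bonded to N3, so each nitrogen is attached to one methylene carbon.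

Two bonds break: C4-N6 breaks and C5-N3 breaks. No bond forms between atoms that were apart, and every other change is a change of order on a bond already present. C4-C8 rises to a double bond, and C2-C5 rises to a double bond. C8-C2 drops to a single bond, and N3-N6 rises to a triple bond. The nitrogens leave as `N#N`, and the carbons C4, C8, C2 and C5 remain as one chain in the diene `[CH2:5]=[CH:2][C:8](=[CH2:4])C1CCC1`. In that diene C4 and C5 are the methylene ends, while C8 and C2 are the inner carbons. C8 still bears the cyclobutyl group, and C2 still bears its hydrogen. Every hydrogen stays on the carbon that bears it in the reactant. The cyclobutane ring is a four-membered ring in the reactant and in the diene, and its bonds stand on neither list of change. The step takes one molecule to two.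

Counted from the minimum at the reactant end of the path, the energies are electronic, at B3LYP-D3(BJ)/def2-SVP in the gas phase; how far a bond has come is measured by the share made of its change in Wiberg bond order from end to end of the path. 10.5 kcal/mol is the barrier, -30.5 kcal/mol the reaction energy. The saddle point has C4-N6 at 1.83 Å (bond order 0.59) and C5-N3 at 1.85 Å (bond order 0.57). There the two breaking bonds have come 39% of their way on the mean; in its class, 274 steps computed alike, the median is 38% and eight of ten lie between 35% and 41%: this step lies inside that span. These steps split at their median reaction energy, -31.5 kcal/mol: the more downhill half has its saddle points at a median of 38%, the other half at 39%: within a point of each other: in this class the two halves do not part; this step is of the less downhill half. Three classes computed alike, in the order of their median reaction energies, each with that median and with the median of how far the bonds have come at its saddle points: this step's own class, 274 steps: -31.5 kcal/mol, 38%; 434 steps of the kind a 1,3-dipolar cycloaddition of an azide to an alkene: -21.0 kcal/mol, 35%; 508 steps of the kind a [1,5]-sigmatropic hydrogen shift: -3.4 kcal/mol, 49%. A next step of this step's class has 3 points to allow for around the class's median: eight of ten or more of its steps keep within that.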